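`C/[N:4]=[CH:2]/[O:3][c:9]1ccc(F)cn1`

As drawn, the reactant places a methyl group on N4 and a single hydrogen on C2, and N4 is doubly bonded to C2. O3 joins C2 to C9, a carbon of a pyridine ring. C9 stands next to the ring nitrogen, and a fluorine sits elsewhere on the same ring. The step under discussion is `C/[N:4]=[CH:2]/[O:3][c:9]1ccc(F)cn1>>C[N:4]([CH:2]=[O:3])[c:9]1ccc(F)cn1`. The step drawn here, read from left to right, is a Chapman rearrangement. On the drawing, C9-N4 forms and C9-O3 breaks. O3-C2 rises to a double bond and C2-N4 drops to a single bond. N4 ends up bearing the methyl group, the pyridine ring and C2.

The forecaster reasoned that the rehybridisation of C9 would burden the step. It reasoned that a carbon beside the ring nitrogen would accept N4 readily and that the ring nitrogen would take up the negative charge. The fluorine was expected to help in the same way. The methyl group on N4 was thought to raise the nucleophilicity of that nitrogen slightly. The forecaster concluded that these features should bring the barrier below that of a plain phenyl migration. The forecaster expected C9-N4 to change before C9-O3. It pictured the loss of C9-O3 as a second phase behind the saddle point, which would give a path in two stages. The transition state itself should be central.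

Turning to the calculation, the level is B3LYP-D3(BJ)/def2-SVP in the gas phase and the energies are given in electronic energy, unless something else is named; a barrier is counted from the minimum at the reactant end of the path. For the bonds, the bond orders are of Wiberg's kind, in the IAO basis and the charges are IAO charges. The atoms to watch along the path are C9, N4 and O3. 24% into the stretch of the path in which the bonds change, the electronic energy at B3LYP-D3(BJ)/def2-SVP in the gas phase stands at 35.8 kcal/mol above the minimum at the reactant end of the path; C9-N4 is 1.98 Å long (bond order 0.28), C9-O3 is 1.60 Å long (0.71).

Where does the transition state lie? The transition state lies at 36% of the stretch of the path in which the bonds change. The blind forecast that the transition state would be central holds: judged by how far the bond changes have come, the transition state is central. The calculation assigns this saddle point a barrier of 40.0 kcal/mol in electronic energy above the minimum at the reactant end of the path at B3LYP-D3(BJ)/def2-SVP in the gas phase. Beside that value stands a barrier of 41.9 kcal/mol in electronic energy above the minimum at the reactant end of the path at ωB97M-V/def2-TZVP//B3LYP-D3(BJ)/def2-SVP in the gas phase. On the height of the barrier, the blind forecast of 33.0 kcal/mol for the barrier in electronic energy above the minimum at the reactant end of the path at B3LYP-D3(BJ)/def2-SVP in the gas phase was 7.0 kcal/mol too low.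

Do the two bonds at C9 change together or one after the other? C9-N4 reaches half of its change at 40% of the stretch of the path in which the bonds change, and C9-O3 reaches half of its change at 39% of that stretch. At the saddle point itself, at the transition state, C9-O3 and C9-N4 are about equally far along. The blind forecast that C9-N4 would change before C9-O3 along the path stays open: the calculation does not settle it. As for the shape of the profile, the forecast that the path would run in two stages does not hold: the path runs in one stage.

Beyond the saddle point, the bonds to read remain C9-N4 and C9-O3. 48% into the stretch of the path in which the bonds change, the electronic energy at B3LYP-D3(BJ)/def2-SVP in the gas phase stands at 35.1 kcal/mol above the minimum at the reactant end of the path; C9-N4 is 1.74 Å long (bond order 0.67), C9-O3 is 1.88 Å long (0.32). At 48% of that stretch the path is not yet at its end: the energy there lies 60.0 kcal/mol above the minimum at the product end of the path. The step as a whole carries a reaction energy of -24.9 kcal/mol in electronic energy between the minima at the two ends of the path at B3LYP-D3(BJ)/def2-SVP in the gas phase.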